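The forecaster reasoned at first sight that the alkene would bring no strong donor-acceptor pairing to lower the barrier.

What are the two molecules, and which bonds have to change? The step in full is `C/[N:3]=[N+:4](\C)[N-:1]C(=O)C(F)(F)F.C/[CH:7]=[CH:2]/CC#N>>C[N:3]1[N:4](C)[N:1](C(=O)C(F)(F)F)[C@H:2](CC#N)[C@H:7]1C`.

The step drawn here, read from left to right, is a 1,3-dipolar cycloaddition of an azimine to an alkene.

Partner A is `C/[N:3]=[N+:4](\C)[N-:1]C(=O)C(F)(F)F`, which bears N1, N3 and N4, and partner B is `C/[CH:7]=[CH:2]/CC#N`, which bears C2 and C7. N4 stands in the middle of the nitrogen chain, with N3 and N1 at its ends. N1 carries the trifluoroacetyl group, while N3 and N4 each carry a methyl group. C7 carries a methyl group and C2 a cyanomethyl group. N3-C7 and N1-C2 form and close a ring of five atoms.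

What barrier should such a pair face? The forecaster reasoned that a methylene would insulate the nitrile and leave it only a mild inductive pull. It thought that the trifluoroacetyl group would delocalize charge from N1 and make the dipole costlier to distort. It also argued that a nitrogen-rich dipole should be intrinsically reactive. The forecaster concluded that the barrier would come from the balance of these influences.

Which forming bond should be the tighter one? The forecaster reasoned that N1 would be the nucleophilic end of the dipole. It expected the cyanomethyl group to make C2 slightly electron-poor and the better partner for N1, but this is probably mistaken, as such a group tends to leave the far carbon, C7, the more electron-poor one. It expected the methyl group to make C7 the better donor toward the more electrophilic N3, but this too is probably mistaken, as a methyl group tends to make the far carbon, C2, the better donor. The forecaster concluded that N1-C2 would be the more advanced bond and that N3-C7 would lag.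

Where on the path should the transition state sit? The forecaster expected both forming bonds to be short of contact yet unbonded. It expected the formation of two new bonds to release energy, and it concluded that the transition state would sit midway along the path.

What does the calculation locate? It has a saddle point with a single imaginary frequency of 363i cm-1, and along the path the bonds change in one stage. Of the stretching of the two forming bonds in the imaginary mode, N3-C7 makes up 52%.

How long are the forming bonds at that point? The optimised structure has N3-C7 measuring 2.03 Å at the transition state. The forecast of 2.30 Å for N3-C7 is 0.27 Å longer than the calculated value.

At the other terminus of the dipole stands N1-C2 measuring 2.10 Å. The forecast of 2.15 Å for N1-C2 is 0.05 Å longer than the calculated value and counts as a hit.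

The finished ring has N3-C7 measuring 1.47 Å at the product end of the path and N1-C2 measuring 1.47 Å.

And the energy? What follows is electronic energy at PBE0-D3(BJ)/def2-TZVP on geometries from B3LYP-D3(BJ)/def2-SVP in the gas phase wherever nothing else is named, with each barrier counted from the separated molecules. Across the whole step the calculation arrives at a reaction energy in electronic energy between the separate, relaxed molecules of the two sides at PBE0-D3(BJ)/def2-TZVP//B3LYP-D3(BJ)/def2-SVP in the gas phase that comes to -46.8 kcal/mol.

Reaching the saddle point asks something of each partner. The electronic distortion energy of partner A at B3LYP-D3(BJ)/def2-SVP in the gas phase, 14.9 kcal/mol, is larger than that of partner B, 12.6 kcal/mol. Opposite these costs stands an electronic interaction energy of -26.6 kcal/mol between the two distorted partners at the transition state at B3LYP-D3(BJ)/def2-SVP in the gas phase.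

The height of the saddle point comes out as a barrier in electronic energy above the separated molecules at PBE0-D3(BJ)/def2-TZVP//B3LYP-D3(BJ)/def2-SVP in the gas phase that comes to 6.9 kcal/mol. The blind forecast of 22.0 kcal/mol for the barrier in electronic energy above the separated molecules at PBE0-D3(BJ)/def2-TZVP//B3LYP-D3(BJ)/def2-SVP in the gas phase lies 15.1 kcal/mol over the calculated value.

How far have the bonds come at the saddle point? By bond order is meant the Wiberg bond order in the IAO basis, by charge the IAO charge, at B3LYP-D3(BJ)/def2-SVP. The new bonds show an N3-C7 bond order of 0.46 at the transition state and an N1-C2 bond order of 0.38. The bonds of the two starting frameworks show an N3-N4 bond order of 1.28, a C7-C2 bond order of 1.40 and an N4-N1 bond order of 1.18.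

N3-C7 has made 46% of its change in bond order, and N1-C2 has made 39% of its change in bond order. The blind forecast that N1-C2 would be the more advanced bond does not hold: N3-C7 is ahead. The two forming bonds have made 43% of their change in bond order on average. The blind forecast that the transition state would be central holds: the saddle point is central.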